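The question is how high the barrier of this step is, and from what it is counted. In `COCO[C:1](=[O:7])[N:6](C)[Si:3](C)(C)C`, N6 carries a methyl group and a trimethylsilyl group and is bonded to the carbonyl carbon C1. C1 also bears the methoxymethoxy group, and O7 is its carbonyl oxygen. The reaction as drawn is `COCO[C:1](=[O:7])[N:6](C)[Si:3](C)(C)C>>COCO/[C:1]([O:7][Si:3](C)(C)C)=[N:6]\C`. As drawn, from left to right, this step is a 1,3-shift of a silyl group from nitrogen to oxygen. The Si3-N6 bond breaks and the Si3-O7 bond forms, while N6-C1 rises to a double bond and C1-O7 drops to a single bond.

The forecaster pictured a cyclic transition state with silicon briefly bound to both nitrogen and oxygen. It reasoned that silicon tolerates this arrangement well and that the carbonyl oxygen is a good donor toward silicon. The forecaster thought that the silicon-nitrogen bond must be largely broken and that the carbonyl must be twisted out of conjugation. It expected the alkoxy group on C1 to ease the climb somewhat. The forecaster judged the step feasible but not trivial. The reaction energy should depend on two opposing effects. The forecaster reasoned that the stronger silicon-oxygen bond should favour the product. It thought that the loss of amide-type delocalization should work against the product, and that the new carbon-nitrogen double bond should stabilize less than the carbonyl. The forecaster argued that the alkoxy group competes with nitrogen for the carbonyl, and that the loss should therefore stay small. The forecaster concluded that the product should lie slightly below the reactant.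

Now for the barrier itself. What follows is electronic energy at ωB97M-V/def2-TZVP on geometries from B3LYP-D3(BJ)/def2-SVP in the gas phase wherever nothing else is named, with each barrier counted from the reactant at its lowest located minimum. The calculation finds a 21.6 kcal/mol barrier in electronic energy above the reactant at its lowest located minimum at ωB97M-V/def2-TZVP//B3LYP-D3(BJ)/def2-SVP in the gas phase. Turning to the height of the climb, the blind forecast of 25.0 kcal/mol for the barrier in electronic energy above the reactant at its lowest located minimum at ωB97M-V/def2-TZVP//B3LYP-D3(BJ)/def2-SVP in the gas phase lies 3.4 kcal/mol over the calculated value.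

One molecule reacts here, with no partner. The minimum at the reactant end of the path is a starting point of its own. Counted from it, the step has a 21.6 kcal/mol barrier in electronic energy above the minimum at the reactant end of the path at ωB97M-V/def2-TZVP//B3LYP-D3(BJ)/def2-SVP in the gas phase.

Next comes the level of theory. On the geometries optimised at B3LYP-D3(BJ)/def2-SVP, the saddle point's and those of the minima on both sides, the barrier in electronic energy above the reactant at its lowest located minimum in the gas phase comes to 23.7 kcal/mol at B3LYP-D3(BJ)/def2-SVP, 22.3 kcal/mol at B3LYP/6-31G(d), 22.8 kcal/mol at B3LYP-D3(BJ)/6-31G(d), 22.4 kcal/mol at PBE0-D3(BJ)/def2-SVP and 21.6 kcal/mol at ωB97M-V/def2-TZVP. Taking the shifts one at a time, in electronic energy in the gas phase, the change from B3LYP-D3(BJ)/def2-SVP to B3LYP/6-31G(d)//B3LYP-D3(BJ)/def2-SVP lowers the barrier, counted from the reactant at its lowest located minimum, by 1.4 kcal/mol. Next, in electronic energy in the gas phase, the change from B3LYP-D3(BJ)/def2-SVP to B3LYP-D3(BJ)/6-31G(d)//B3LYP-D3(BJ)/def2-SVP moves the barrier, counted from the reactant at its lowest located minimum, by 0.9 kcal/mol, which counts as about the same. Finally, in electronic energy in the gas phase, the change from B3LYP-D3(BJ)/def2-SVP to PBE0-D3(BJ)/def2-SVP//B3LYP-D3(BJ)/def2-SVP lowers the barrier, counted from the reactant at its lowest located minimum, by 1.3 kcal/mol.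

The path has a reaction energy of 11.3 kcal/mol in electronic energy between the minima at the two ends of the path at B3LYP-D3(BJ)/def2-SVP in the gas phase. The step has a reaction energy of 10.2 kcal/mol in electronic energy between the minima at the two ends of the path at ωB97M-V/def2-TZVP//B3LYP-D3(BJ)/def2-SVP in the gas phase. The two sides have a reaction energy of 9.5 kcal/mol in electronic energy between the separate, relaxed molecules of the two sides at ωB97M-V/def2-TZVP//B3LYP-D3(BJ)/def2-SVP in the gas phase. The blind forecast of -3.0 kcal/mol for the reaction energy in electronic energy between the separate, relaxed molecules of the two sides at ωB97M-V/def2-TZVP//B3LYP-D3(BJ)/def2-SVP in the gas phase lies 12.5 kcal/mol under the calculated value.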